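In the hydroxylamine `C[NH:4]O`, the reacting nitrogen N4 bears a methyl group, a hydroxyl group and the hydrogen H4. In `[H]/N=[C:1](\N)[C:2]#N`, the reacting carbon C1 is double-bonded to an imino nitrogen, single-bonded to an amino nitrogen and joined to C2, the carbon of a cyano group, and C1 carries no hydrogen as drawn. Both molecules are drawn neutral, and the step as drawn is `C[NH:4]O.[H]/N=[C:1](\N)[C:2]#N>>C[N:4](O)[C:2]#N.[H]/N=[CH:1]\N`. The class of this step gathers steps that start from two molecules, drawn from a public data set and recomputed alike, in each of which, as here, a carbon-hydrogen bond forms, a carbon-nitrogen bond forms, a carbon-carbon bond breaks and a hydrogen-nitrogen bond breaks. The class takes in which changing bonds share an atom and leaves out all else in a structure; in size the members go up to 10 non-hydrogen atoms. Four bonds change in this step: N4-H4 breaks, H4-C1 forms, C1-C2 breaks and N4-C2 forms. N4 gives up H4 to C1 and takes C2 from it, an exchange of a hydrogen for a cyano group between a nitrogen and a carbon. Each of N4, H4, C1 and C2 lies in two of the changing bonds, and at the saddle point these atoms make up a ring of four atoms. New in the products are the N4-C2 bond, which gives `C[N:4](O)[C:2]#N` with the cyano group on N4 in place of H4, and the H4-C1 bond, which gives formamidine `[H]/N=[CH:1]\N` with hydrogen on C1 in place of the cyano group. Geometries from B3LYP-D3(BJ)/def2-SVP; on them electronic energies in the gas phase, barriers from the separated molecules. Between M06-2X/def2-TZVP and ωB97M-V/def2-TZVP this step's barrier moves by +0.8 kcal/mol: from 77.0 kcal/mol to 77.8 kcal/mol. For that change the class's median is +0.6 kcal/mol over 90 steps computed alike; eight of ten lie between +0.1 kcal/mol and +1.1 kcal/mol; this step lies inside that span. What carries over to a next step computed alike is the barrier at M06-2X/def2-TZVP plus the class's median, with an allowance of 0.5 kcal/mol, as an estimate of the barrier at ωB97M-V/def2-TZVP: in the class itself that held for eight of ten or more of the steps. With nothing added this step's barriers at M06-2X/def2-TZVP and at ωB97M-V/def2-TZVP lie 0.8 kcal/mol apart; the sum with the median, 77.6 kcal/mol, is 0.2 kcal/mol off, within the allowance. The 90 steps counted include this step.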